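I begin with the drawing: `C(CC[C@@](C)(OC[C:7]#[CH:6])C=C)=C(C)C.c1c(ccc(c1)F)C[N:5]=[N+:8]=[N-:4]>>C(C=C(C)C)C[C@](C)(C=C)OC[c:7]1[cH:6][n:4][n:8][n:5]1Cc1ccc(cc1)F`. C6 is the alkyne carbon that bears hydrogen. C7 bears a methylene, and that methylene is joined through an oxygen to a stereocentre with a methyl group, a vinyl group and an alkene-bearing chain. On the azide, N5 bears the benzylic methylene of the fluorobenzyl group. N8, in the middle, has the formal positive charge. N4, at the tip, has the formal negative charge. Two bonds form: C6-N4 and C7-N5. The drawn product has C6, C7, N5, N8 and N4 in one ring, with the fluorobenzyl group on N5 and the ether methylene on C7. I fix that and move on.

The drawing shows a cycloaddition of an azide to a terminal alkyne that gives the 1,5-triazole.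

The forecaster was shown the structures, the changing bonds, the method and the questions, and no number. The forecaster reasoned that the alkyne was unactivated and that the azide was a simple alkyl type. It reasoned that both partners would have to bend. The forecaster expected a slight penalty on the barrier where the two substituted centres meet. It expected the pairing of terminal C6 with terminal N4 to be the more advanced. The forecaster expected C7-N5 to be the less advanced because the benzyl group and the ether-bearing methylene would push against each other. Both geometries and energies were obtained with the neural network potential OrbMol v2. The potential was built to copy ωB97M-V with def2-TZVPD. A small network taught on related steps at the potential's target DFT level corrected both geometries and energies.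

Now I commit to the transition state. The optimised structure has lengths of 2.11 Å for C6-N4 and 2.18 Å for C7-N5 at the saddle point. For C6-N4, the guess of 2.12 Å for C6-N4 was 0.01 Å too long. The guess of 2.23 Å for C7-N5 lay 0.05 Å too long.

Next I want the bond orders. Charges and Wiberg bond orders were computed with GFN2-xTB. For the two new bonds I read a C6-N4 bond order of 0.28 in the transition structure and a C7-N5 bond order of 0.22. The alkyne unit shows a C6-C7 bond order of 2.59. In the azide I read an N5-N8 bond order of 1.48 and an N8-N4 bond order of 2.05.

Which partner gives charge to which? The substrate has given up electron density at the saddle point, and the fluorobenzyl azide has taken up electron density at the transition state.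

How high is the barrier? The scale is gas-phase electronic energy, from the complex of both partners. The computation yields a barrier that comes to 22.0 kcal/mol. The blind guess of 23.0 kcal/mol for the barrier lay 1.0 kcal/mol too high. The start is one located arrangement of the partners, in one conformer, which need not be the lowest.

Last, I turn to the triazole itself. The ring holds C6-N4 at 1.36 Å in the path's last minimum and C7-N5 at 1.35 Å at the product end of the path. The step as a whole comes to a -73.7 kcal/mol reaction energy from the first minimum to the last.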